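How far along its path does the saddle point of this step lie, and how does that compare with other steps of its class?

Let us begin at the reactant end of the path, before any bond has started to change. The reaction as drawn is `C[SiH:3](C)[CH2:7]/[CH:4]=[CH:2]/C(=O)C(F)(F)F>>C[SiH:3](C)[C@H:2](C(=O)C(F)(F)F)[CH:4]=[CH2:7]`.

As drawn, from left to right, this step is a 1,3-silyl shift of an allylsilane.

Take the reactant on its own, `C[SiH:3](C)[CH2:7]/[CH:4]=[CH:2]/C(=O)C(F)(F)F`, and walk along its chain one atom at a time. The silicon atom Si3 carries two methyl groups and one hydrogen, and its remaining bond goes to the methylene carbon C7. C7 is joined by a single bond to C4, which carries one hydrogen. C4 is joined by a double bond to C2, which also carries one hydrogen. The other substituent on C2 is a ketone carbonyl group, and the carbonyl carbon in turn bears a trifluoromethyl group. So the double bond stands directly next to the carbonyl group, and the silicon stands at the opposite end of the three-carbon unit.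

Now look at the product, `[CH2:7]=[CH:4][C@@H:2](C(=O)C(F)(F)F)[SiH:3](C)C`. Here Si3 sits on C2, and it still carries its two methyl groups and its hydrogen. C2 keeps its hydrogen and its carbonyl group, and it now also bears a vinyl group, made of C4 and C7. That gives C2 four different substituents, and the product is drawn with a defined configuration at that carbon. C7 has become a methylene end.

Comparing the two structures bond by bond tells us what has to happen. Si3-C2 forms, and Si3-C7 breaks. So one bond forms and one breaks, both at silicon. Between the carbons, C7-C4 rises to a double bond, and C4-C2 drops to a single bond. Every hydrogen stays on the atom that carried it in the reactant, and the carbonyl and trifluoromethyl groups stay attached as drawn. The transition state in the calculation has the ketone carbonyl group s-cis to the reacting C4-C2 double bond.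

A bond's progress is the share made of its change in Wiberg bond order from end to end of the path; the energies, electronic, in the gas phase, at B3LYP-D3(BJ)/def2-SVP, count from the minimum at the reactant end of the path. The step has a barrier of 39.0 kcal/mol and a reaction energy of +3.4 kcal/mol. At the saddle point Si3-C2 measures 2.41 Å (bond order 0.20) and Si3-C7 measures 2.56 Å (bond order 0.16). 54%: so far, on the mean, the two forming and breaking bonds have come at the saddle point; over 45 steps of the class, computed alike, the median is 52%, and the middle eight tenths run from 50% to 54%: this step lies at the upper edge of that span, within a point of its end. Cut in two at their median reaction energy, +4.2 kcal/mol, these steps part so: the less uphill half has its saddle points at a median of 51%, the other half at 53%: in this class the bonds have come less far at the saddle points of the less uphill steps; this step is of the less uphill half. Three classes, computed alike and ordered by their median reaction energies, each with that median and, behind it, the median of how far the bonds have come at its saddle points: 524 steps of the kind a 1,3-dipolar cycloaddition of a sulfine (a thiocarbonyl oxide) to an alkyne: -57.1 kcal/mol, 30%; 56 steps of the kind a 1,3-shift of a silyl group from carbon to oxygen: -7.7 kcal/mol, 54%; this step's own class, 45 steps: +4.2 kcal/mol, 52%. Over the steps of this step's class the bond in Si3-C2's place is the further along at the saddle point in 0 of every 100, the one in Si3-C7's place in 100; in 0 the two are level or no call can be made; in this step Si3-C7 is the further along. Eight of ten or more of the steps of this step's class keep within 2 points of its median; allow for as much on a next step of the class; less far the less uphill that next step is. At the more reliable ωB97M-V/def2-TZVP the median reaction energy for the 1,3-dipolar cycloaddition of a sulfine to an alkyne would be about -49 kcal/mol in place of -57.1 kcal/mol.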